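How high is the barrier when this azide closes to a ring, `C/[N:7]=[C:3](\c1ccncc1)[N:9]=[N+:8]=[N-:5]>>C[n:7]1[c:3](-c2ccncc2)[n:9][n:8][n:5]1`, and which bonds have to change on the way?

Let us take the bonds in turn. One bond has to be made: N7-N5 forms, joining the imine nitrogen N7 to the terminal azide nitrogen N5. No bond has to be broken outright, and what remains is a change of bond order along the chain. C3-N9 rises to a double bond. N7-C3 drops to a single bond, and so does N9-N8. N8-N5 is drawn as a double bond on both sides of the arrow.

Now read the reactant atom by atom. C3 is the hub: it carries the six-membered ring, the double bond to N7 and the single bond to N9. N7 carries the methyl group. From N9 the azide runs on through N8 to N5, with a formal positive charge on N8 and a formal negative charge on N5. Walk along those atoms, N7, C3, N9, N8, N5, and you have an open chain of five atoms whose two ends are N7 and N5. Joining the ends gives the product, a tetrazole: a five-membered ring of four nitrogens and one carbon, neutral as drawn, with no formal charges left. The methyl group stays on N7 and the six-membered ring stays on C3; no bond of theirs changes, and no hydrogen moves. N7 now has three neighbours: the methyl carbon, C3 and N5. Only one molecule is involved, and the whole change is this one step from the open azide to the ring. What remains is the height of the pass between the two structures.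

No structure was relaxed in a solvent: each number there rests on single points at the gas-phase geometries and is set against the gas phase; energies are electronic, at B3LYP-D3(BJ)/def2-SVP, the barrier counted from the minimum at the reactant end of the path; 0.5 kcal/mol or less counts as about the same. For the closure of this ring the calculation finds a barrier of 13.3 kcal/mol in the gas phase. For acetonitrile, the conductor-like model lowers the barrier by 0.6 kcal/mol; SMD lowers it by 1.3 kcal/mol. For toluene, the conductor-like model lowers the barrier by 0.3 kcal/mol; SMD lowers it by 1.0 kcal/mol: the first counts as about the same as in the gas phase. Between the two solvents in the conductor-like model the barrier differs by 0.3 kcal/mol, which counts as about the same. By charge is meant the IAO charge.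

The labelled atoms are the imine carbon C3 and the four nitrogens N5, N7, N8 and N9 as drawn; at them N7-N5 forms, C3-N9 rises to a double bond, N7-C3 and N9-N8 drop to single bonds, and N8-N5, drawn double on both sides, changes in computed bond order. Signs aside, the labelled atoms bear 0.24 e less charge at the transition state than at the reactant end of the path. Take 100 steps computed alike whose labelled atoms bear over 0.10 e less charge, signs aside, at the transition state: acetonitrile in the conductor-like model lowers the barrier in 31 of them, leaves it about the same in 37 and raises it in 32; this step is among the 31 with the lower barrier; in SMD acetonitrile lowers this step's barrier.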